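The bonds to be made and broken are read from the labelled reaction `CC(C)O[C:5](=[O:8])[CH:2]=[C:7]=[O:10].C[C:1](CC(F)F)=[O:3]>>CC(C)O[C:5]1=[CH:2][C:7](=[O:10])[O:3][C@:1](C)(CC(F)F)[O:8]1`. As drawn, from left to right, this step is a [4+2] cycloaddition of an alpha-oxoketene with a carbonyl compound to a 1,3-dioxin-4-one. Two bonds form, O8-C1 and C7-O3, and none breaks as drawn; the other drawn changes are changes of order among bonds present from the start. One molecule, `CC(C)O[C:5](=[O:8])[CH:2]=[C:7]=[O:10]`, is an isopropyl ester. Its carbonyl carbon C5 is double-bonded to O8, carries the isopropoxy group and is joined to C2. C2 bears one hydrogen and is double-bonded to C7, and C7 is double-bonded to O10, so that C7 stands at the centre of a ketene unit. The other molecule, `C[C:1](=[O:3])CC(F)F`, is a ketone. Its carbonyl carbon C1 is double-bonded to O3 and carries a methyl group and a difluoroethyl group, with both fluorine atoms on the end carbon of that chain. The ester supplies the chain of four atoms O8, C5, C2 and C7; the ketone supplies the pair C1 and O3. O8-C1 is the new bond from the ester's carbonyl oxygen to the ketone's carbonyl carbon, and C7-O3 is the new bond from the ketene carbon to the ketone's oxygen. Along the chain, O8-C5 drops to a single bond, C5-C2 rises to a double bond and C2-C7 drops to a single bond. In the ketone, C1-O3 drops to a single bond. The product `CC(C)O[C:5]1=[CH:2][C:7](=[O:10])[O:3][C@:1](C)(CC(F)F)[O:8]1` holds a new six-membered ring of O8, C5, C2, C7, O3 and C1. C1 now bears two ring oxygens, the methyl group and the difluoroethyl group, and is drawn as a stereocentre of one configuration; C5 keeps the isopropoxy group, and O10 stands outside the ring as the carbonyl oxygen on C7. Counted from the complex of the two partners: electronic energies, gas phase, geometries from B3LYP-D3(BJ)/def2-SVP throughout. The two molecules first bind to a complex that lies 3.6 kcal/mol below them at B3LYP/def2-SVP; from the separated molecules the saddle point stands at 6.6 kcal/mol: the barriers here count from the complex, where the climb starts. The depth of the complex is no sharp number here: in a double-zeta basis close partners borrow each other's basis functions, and that lowers both the complex and the transition state by a few kcal/mol against the separated molecules. At B3LYP/def2-SVP this step's barrier is 10.2 kcal/mol, at B3LYP-D3(BJ)/def2-SVP 8.3 kcal/mol: a move by -1.9 kcal/mol. In its class, 248 steps computed alike, the same change comes to -0.7 kcal/mol in the median and to between -1.7 kcal/mol and +1.4 kcal/mol in eight of ten: this step lies under the lower end of that span. For a next step of this class computed alike: add the class's median to the barrier at B3LYP/def2-SVP and allow for 2.1 kcal/mol: in eight of ten or more of these steps the sum lay that near the barrier at B3LYP-D3(BJ)/def2-SVP. For this step too the sum came within the allowance: 9.5 kcal/mol, 1.2 kcal/mol from its barrier at B3LYP-D3(BJ)/def2-SVP; the allowance is the longer of the span's two sides, so a step beyond the span's nearer end can still lie within the allowance; taken as it is, the barrier at B3LYP/def2-SVP misses that at B3LYP-D3(BJ)/def2-SVP by 1.9 kcal/mol; this step is itself among the 248 steps counted.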